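We start with what is on the board. On the left stands diazomethane, `[CH2:6]=[N+:5]=[N-:1]`, with its carbon labelled C6, its central nitrogen N5 and its end nitrogen N1. Across from it we draw the terminal alkyne `C[Si](C)(C)C[C:9]#[CH:3]`: C3 carries the hydrogen, and C9 carries a (trimethylsilyl)methyl group. In the second alkyne, `COC[C:9]#[CH:3]`, the same position holds a methoxymethyl group. Nothing else differs between the two reactions.

Now we connect the molecules: `[CH2:6]=[N+:5]=[N-:1].C[Si](C)(C)C[C:9]#[CH:3]>>C[Si](C)(C)C[C:9]1=[CH:3][N:1]=[N:5][CH2:6]1`. C6-C9 forms and N1-C3 forms. C6-N5 drops to a single bond, and C3-C9 drops from a triple to a double bond. The atoms C9, C3, N1, N5 and C6 close a ring of five atoms, as we see in the product `C[Si](C)(C)C[C:9]1=[CH:3][N:1]=[N:5][CH2:6]1`. The varied group therefore sits directly on an atom that gains a bond, and in both alkynes a methylene joins C9 to the silicon or the oxygen.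

What would one expect from these drawings alone? The forecaster reasoned that any effect of the group would have to pass through the saturated methylene. It reasoned that donation from diazomethane into the empty orbital of the alkyne would govern the reactivity. Anything that lowered that orbital should speed the reaction. The forecaster expected the carbon-silicon bond to donate into the alkyne and raise its orbitals. The forecaster expected the oxygen to withdraw through the methylene and lower them slightly. The forecaster judged that the methylene would dampen both effects. The forecaster concluded that the methoxymethyl alkyne would react over the lower barrier, and it guessed a size for that difference.

Here the level is ωB97M-V/def2-TZVP//B3LYP-D3(BJ)/def2-SVP in the gas phase, energies are told in electronic energy and a barrier is measured from the separated molecules, save where something else is named. The blind forecast that the methoxymethyl member would have the lower barrier holds: the barrier in electronic energy above the separated molecules at ωB97M-V/def2-TZVP//B3LYP-D3(BJ)/def2-SVP in the gas phase for the (trimethylsilyl)methyl member, 18.9 kcal/mol, is higher than that for the methoxymethyl member, 16.0 kcal/mol. As for the size, the blind forecast of 1.5 kcal/mol for the gap by which the methoxymethyl member would lie below the other, both barriers taken in electronic energy above the separated molecules at ωB97M-V/def2-TZVP//B3LYP-D3(BJ)/def2-SVP in the gas phase, came out 1.4 kcal/mol too small, which counts as a hit. The barrier in electronic energy above the separated molecules at ωB97M-V/def2-TZVP//B3LYP-D3(BJ)/def2-SVP in the gas phase of the (trimethylsilyl)methyl member lies 2.9 kcal/mol above that of the methoxymethyl member.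

Now we turn to the transition state of each member, where the reacting atoms form a ring of five atoms. Bond orders are Wiberg bond orders in the IAO basis, at B3LYP-D3(BJ)/def2-SVP. The varied group stands on C9. The bond to ask about is C6-C9, and then N1-C3, each by its length and by how far its bond order has moved. For this pair of new bonds, the two members are about the same in the C6-C9 distance, the N1-C3 distance, the share of its change in bond order that C6-C9 has made and the share of its change in bond order that N1-C3 has made, all at the transition state. Where on the path does the saddle point stand? The transition state is early in both members.

We then follow the step to its end, the closed ring of each member: the reaction energy in electronic energy between the separate, relaxed molecules of the two sides at ωB97M-V/def2-TZVP//B3LYP-D3(BJ)/def2-SVP in the gas phase for the methoxymethyl member, -57.3 kcal/mol, is lower than that for the (trimethylsilyl)methyl member, -55.4 kcal/mol. To finish, we write the two barriers up once more, from the level of the geometries: the barrier in electronic energy above the separated molecules at B3LYP-D3(BJ)/def2-SVP in the gas phase for the (trimethylsilyl)methyl member, 15.4 kcal/mol, is higher than that for the methoxymethyl member, 12.7 kcal/mol.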